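How high is the barrier when a terminal alkyne closes a ring with this nitrile partner, and what moves with it as the group on the alkyne changes?

Look first at what sits on the reacting atoms in `c1ccc([C:3]#[N+:2][S-:9])cc1.Clc1ccc([C:1]#[CH:7])cc1>>Clc1ccc(-[c:1]2[c:3](-c3ccccc3)[n:2][s:9][cH:7]2)cc1`. One partner, `[S-:9][N+:2]#[C:3]c1ccccc1`, is the same in every member: C3 carries a phenyl group and is triply bonded to N2, and N2 carries S9. The other partner, here `[CH:7]#[C:1]c1ccc(Cl)cc1`, has a triple bond between C1 and C7. C7 is the terminal carbon and keeps its hydrogen, while C1 holds the group that varies. In all ten members C3-C1 forms and S9-C7 forms. The drawn product has a five-membered ring with one sulfur, one nitrogen and three carbons.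

So the difference sits directly on C1, the carbon that meets C3. Five members carry an aromatic ring joined straight to C1: 4-chlorophenyl, 3-chlorophenyl, 4-bromophenyl, 4-fluorophenyl and 2-pyridyl. In the 2-pyridyl alkyne, `[CH:7]#[C:1]c1ccccn1`, the ring nitrogen stands next to the ring carbon bonded to C1. Four members put a saturated carbon on C1. In isopropyl, `[CH:7]#[C:1]C(C)C`, that carbon is the branch point, whereas isobutyl has a methylene between C1 and the branch. In dimethoxymethyl and 1,3-dioxolan-2-yl that carbon bears two oxygens. The last member, `[CH:7]#[C:1][Si](C)(C)C`, has silicon on C1.

Here is what a forecaster working from the drawings alone expected. The forecaster reasoned that groups on C1 that withdraw electrons or extend conjugation over the triple bond would lower the barrier, and that plain alkyl groups would raise it. The forecaster expected that the 2-pyridyl member would have the lowest barrier because its ring would be both conjugating and electron-poor. The forecaster expected that the 3-chlorophenyl member would come next because a meta chlorine should withdraw without pushing electrons back. The 4-bromophenyl and 4-chlorophenyl members should follow in that order, and the 4-fluorophenyl member should come last of the aryls because fluorine should push the most electron density back. The forecaster thought that the trimethylsilyl member would come just behind the aryls because silicon would lower the alkyne's empty orbital while its size would stand where C3 must approach. The forecaster reasoned that the two oxygen-bearing groups could withdraw only through a saturated carbon, and that the open-chain dimethoxymethyl would come slightly sooner than 1,3-dioxolan-2-yl. The forecaster expected that the alkyl members would come last, and that isopropyl would stand above isobutyl because a branch directly on C1 would get in the way.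

Now the energies. Here the level is ωB97M-V/def2-TZVP//B3LYP-D3(BJ)/def2-SVP in the gas phase, energies are told in electronic energy and a barrier is measured from the complex of the two partners, save where something else is named. On to the ten barriers. The blind forecast that the barriers would rise in the order the 2-pyridyl member, the 3-chlorophenyl member, the 4-bromophenyl member, the 4-chlorophenyl member, the 4-fluorophenyl member, the trimethylsilyl member, the dimethoxymethyl member, the 1,3-dioxolan-2-yl member, the isobutyl member and the isopropyl member does not hold: in rising order of the barrier in electronic energy above the complex of the two partners at ωB97M-V/def2-TZVP//B3LYP-D3(BJ)/def2-SVP in the gas phase: the dimethoxymethyl member, 15.7 kcal/mol, and the 2-pyridyl member, 15.8 kcal/mol, about the same; the trimethylsilyl member, 17.0 kcal/mol, and the 1,3-dioxolan-2-yl member, 17.3 kcal/mol, and the 4-bromophenyl member, 17.3 kcal/mol, and the 4-chlorophenyl member, 17.3 kcal/mol, and the 3-chlorophenyl member, 17.5 kcal/mol, and the 4-fluorophenyl member, 17.7 kcal/mol, about the same; the isopropyl member, 19.1 kcal/mol, and the isobutyl member, 19.5 kcal/mol, about the same. The calculation gives a range of 3.8 kcal/mol between the lowest and the highest value of the barrier in electronic energy above the complex of the two partners at ωB97M-V/def2-TZVP//B3LYP-D3(BJ)/def2-SVP in the gas phase in the series.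

How evenly do the two forming bonds move at the transition state? Bond orders are Wiberg bond orders in the IAO basis, at B3LYP-D3(BJ)/def2-SVP. The transition state is early in all ten members. Compare two: on average the two forming bonds stand at 22% of their change in bond order at the transition state of the 4-chlorophenyl member, while on average the two forming bonds stand at 19% of their change in bond order at the transition state of the trimethylsilyl member. In rising order of the synchronicity at the transition state: the 3-chlorophenyl member, 0.76, and the 4-bromophenyl member, 0.77, and the 2-pyridyl member, 0.78, and the 4-chlorophenyl member, 0.78, and the 4-fluorophenyl member, 0.81, about the same; the dimethoxymethyl member, 0.94, and the isobutyl member, 0.94, and the trimethylsilyl member, 0.94, and the isopropyl member, 0.95, and the 1,3-dioxolan-2-yl member, 0.96, about the same. At the transition state of the isopropyl member, S9-C7 and C3-C1 are about equally far along.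

Now the distances themselves. The optimised structures of three aryl members have 2.42 Å for C3-C1 and 2.48 Å for S9-C7 at the transition state of the 3-chlorophenyl member, 2.41 Å for C3-C1 and 2.48 Å for S9-C7 at the transition state of the 4-bromophenyl member and 2.41 Å for C3-C1 and 2.48 Å for S9-C7 at the transition state of the 4-chlorophenyl member. The other two aryl members have 2.39 Å for C3-C1 and 2.52 Å for S9-C7 at the transition state of the 4-fluorophenyl member and 2.40 Å for C3-C1 and 2.51 Å for S9-C7 at the transition state of the 2-pyridyl member. The silicon and alkyl members stand at 2.37 Å for C3-C1 and 2.65 Å for S9-C7 at the transition state of the trimethylsilyl member, 2.34 Å for C3-C1 and 2.66 Å for S9-C7 at the transition state of the isopropyl member and 2.34 Å for C3-C1 and 2.64 Å for S9-C7 at the transition state of the isobutyl member. The two oxygen-bearing members complete the set with 2.33 Å for C3-C1 and 2.65 Å for S9-C7 at the transition state of the dimethoxymethyl member and 2.37 Å for C3-C1 and 2.66 Å for S9-C7 at the transition state of the 1,3-dioxolan-2-yl member.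

Does the S9-C7 distance at the transition state go along with the barrier?

Among the ten members, in twelve of the sixteen pairs that differ in both, the lower barrier in electronic energy above the complex of the two partners at ωB97M-V/def2-TZVP//B3LYP-D3(BJ)/def2-SVP in the gas phase goes with the shorter S9-C7 distance at the transition state, in the other four with the longer; in twelve further pairs the barrier differs though that distance does not.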